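Let us put the two structures on the board, `C[C:9](C[C:7](O)(O)[NH2:6])=[CH2:1]` on the left and `C[C:9]1([CH2:1][NH2:6])C[C:7]1(O)O` on the right, and begin with the first thought of somebody who sees only these. The forecaster pictured the amino group swinging across a ring of four reacting atoms. It reasoned that a shift through so small a ring should have poor orbital overlap and should therefore be costly. The forecaster thought that the two hydroxyl groups might steady some positive character where the nitrogen departs, and it judged that this help would count for little against the demands of the small ring. The barrier was therefore expected to lie where forbidden-type migrations of this kind would lie. The forecaster argued that the product should sit somewhat above the reactant, since it carries a three-membered ring and gives up the alkene. The forecaster concluded that the transition state would be central, and it expected both new bonds to be partly made there and longer than in the product. The new carbon-carbon contact was guessed to be a touch longer than the new carbon-nitrogen one.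

Now what we can read off the drawings ourselves. In the reactant, C7 carries two hydroxyl groups and the amino nitrogen N6, and one methylene group separates it from C9. C9 bears a methyl group and is double-bonded to the terminal methylene carbon C1. In the product, C7-N6 breaks and N6-C1 forms, so the amino group hangs on C1. C7-C9 forms, so a three-membered ring closes, made of C7, C9 and the methylene carbon between them. C9-C1 drops to a single bond. The reacting atoms C7, N6, C1 and C9 make up the ring of four at the saddle point.

How does that ring look at the saddle point? The calculation gives C7-C9 at 2.50 Å and N6-C1 at 1.53 Å and C7-N6 at 2.18 Å at the transition state. For the bookkeeping of the bonds we note that the bond orders are of Wiberg's kind, in the IAO basis and the charges are IAO charges, at B3LYP-D3(BJ)/def2-SVP on the data set's geometries. On the carbon-nitrogen exchange, the calculation finds that N6-C1 has made 87% of its change in bond order at the transition state, and C7-N6 has made 69% of its change in bond order. On the ring closure it finds that C7-C9 has made 15% of its change in bond order. The former double bond appears as C9-C1 with a bond order of 1.10. Across all of them, the three forming and breaking bonds have made 57% of their change in bond order on average. For the charges the calculation gives a charge of 0.51 e on C7 and a charge of -0.34 e on C9.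

We turn to the energies, and we fix our convention: barriers are counted from the reactant as the data set optimised it on its own; unless something else is named they are given in electronic energy, in the gas phase, at B3LYP-D3/TZVP. The saddle point and the energies, at B3LYP-D3/TZVP, come from the RGD1 data set, which assigned the saddle point to this reaction with a trained classifier and reports no path followed from it at a DFT level; ours, on the data set's geometries, are the bond orders and charges, at B3LYP-D3(BJ)/def2-SVP. The calculation gives a barrier in electronic energy at B3LYP-D3/TZVP in the gas phase (above the reactant as the data set optimised it on its own) that comes to 82.1 kcal/mol. Between the two sides it gives a 20.3 kcal/mol reaction energy in electronic energy at B3LYP-D3/TZVP in the gas phase (between the molecules of the two sides, each as the data set optimised it on its own). For the way back it gives a reverse barrier in electronic energy at B3LYP-D3/TZVP in the gas phase (above the product as the data set optimised it on its own) that comes to 61.8 kcal/mol.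

Now we go through the items one at a time. On the barrier: the blind forecast of 62.0 kcal/mol for the barrier in electronic energy at B3LYP-D3/TZVP in the gas phase (above the reactant as the data set optimised it on its own) came out 20.1 kcal/mol too low. On the position of the saddle point: the blind forecast that the transition state would be central holds: the transition state is central. On the ring-closing contact: the blind forecast of 2.15 Å for C7-C9 at the transition state came out 0.35 Å too short. On the new bond to nitrogen: the forecast of 2.05 Å for N6-C1 came out 0.52 Å too long.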